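How high is the barrier of the step `c1ccc([N-:4][N+:6]#[CH:1])cc1.FC(F)(F)C[C:3]#[CH:2]>>FC(F)(F)C[c:3]1[cH:1][n:6][n:4](-c2ccccc2)[cH:2]1` at each of four levels of theory?

Two bonds have to be made, C1-C3 and N4-C2, and as drawn none has to be broken. In `c1ccc([N-:4][N+:6]#[CH:1])cc1`, C1 is the carbon end: it carries one hydrogen and a triple bond to N6. N6 bears the positive charge, and N4 bears the negative charge and the phenyl ring. The partner `FC(F)(F)C[C:3]#[CH:2]` brings the triple bond C3-C2, with a hydrogen on C2 and, on C3, a methylene group that carries the trifluoromethyl group. In `FC(F)(F)C[c:3]1[cH:1][n:6][n:4](-c2ccccc2)[cH:2]1` the atoms C3, C1, N6, N4 and C2 stand in a five-membered ring, with the phenyl ring on N4 and the side chain on C3.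

As drawn, from left to right, this step is a 1,3-dipolar cycloaddition of a nitrile imine to an alkyne.

At the saddle point the reacting atoms form a ring of five atoms. The saddle point and the minima on both sides were optimised at B3LYP-D3(BJ)/def2-SVP, and every other level named here is a single point on those geometries. How high does the saddle point lie above the separated molecules at the level of its own geometry? What barrier does each of the other levels give on those structures? What reaction energy belongs to each level? And how far does each barrier stand from the one at the geometry's own level?

What follows is electronic energy at B3LYP-D3(BJ)/def2-SVP in the gas phase wherever nothing else is named, with each barrier counted from the separated molecules. For the step as optimised, the calculation finds a barrier of 5.5 kcal/mol at B3LYP-D3(BJ)/def2-SVP in the gas phase, in electronic energy, above the separated molecules. The same functional on a second basis set gives a barrier of 4.0 kcal/mol at B3LYP-D3(BJ)/6-31G(d)//B3LYP-D3(BJ)/def2-SVP in the gas phase, in electronic energy, above the separated molecules. The third level is another functional with another basis set, and it delivers a barrier of 8.6 kcal/mol at M06-2X/6-311+G(d,p)//B3LYP-D3(BJ)/def2-SVP in the gas phase, in electronic energy, above the separated molecules. The fourth, again with its own functional and basis set, yields a barrier of 8.8 kcal/mol at ωB97M-V/def2-TZVP//B3LYP-D3(BJ)/def2-SVP in the gas phase, in electronic energy, above the separated molecules.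

Now the reaction energies, in the same order of levels. For the two new bonds and the five-membered ring of the product, the calculation arrives at a reaction energy of -109.7 kcal/mol at B3LYP-D3(BJ)/def2-SVP in the gas phase, in electronic energy, between the separate, relaxed molecules of the two sides. On the second basis set the step shows a reaction energy of -111.0 kcal/mol at B3LYP-D3(BJ)/6-31G(d)//B3LYP-D3(BJ)/def2-SVP in the gas phase, in electronic energy, between the separate, relaxed molecules of the two sides. The third level assigns it a reaction energy of -109.5 kcal/mol at M06-2X/6-311+G(d,p)//B3LYP-D3(BJ)/def2-SVP in the gas phase, in electronic energy, between the separate, relaxed molecules of the two sides. The last single point comes to a reaction energy of -111.4 kcal/mol at ωB97M-V/def2-TZVP//B3LYP-D3(BJ)/def2-SVP in the gas phase, in electronic energy, between the separate, relaxed molecules of the two sides.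

That leaves the shifts of the barrier, again in the same order. For the second basis set, set against B3LYP-D3(BJ)/def2-SVP, B3LYP-D3(BJ)/6-31G(d)//B3LYP-D3(BJ)/def2-SVP lowers the barrier, counted from the separated molecules, by 1.5 kcal/mol, both in electronic energy in the gas phase. For the third level, set against B3LYP-D3(BJ)/def2-SVP, M06-2X/6-311+G(d,p)//B3LYP-D3(BJ)/def2-SVP raises the barrier, counted from the separated molecules, by 3.1 kcal/mol, both in electronic energy in the gas phase. For the fourth, set against B3LYP-D3(BJ)/def2-SVP, ωB97M-V/def2-TZVP//B3LYP-D3(BJ)/def2-SVP raises the barrier, counted from the separated molecules, by 3.3 kcal/mol, both in electronic energy in the gas phase.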